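How high is the climb that carries these two small molecules into the ring on the right of this drawing? The reaction on my desk is `CCC[C:8]#[N+:1][S-:5].c1coc([CH:7]=[O:9])n1>>CCC[C:8]1=[N:1][S:5][C@@H:7](c2ncco2)[O:9]1`.

The step drawn here, read from left to right, is a 1,3-dipolar cycloaddition of a nitrile sulfide to a carbonyl group.

Partner A is `CCC[C:8]#[N+:1][S-:5]`, which bears N1, S5 and C8, and partner B is `[O:9]=[CH:7]c1ncco1`, which bears C7 and O9.

Start with the drawing, as you would at the bench with a pencil. Two bonds form: C8-O9 and S5-C7. The product holds a new five-membered ring. C8-N1 is drawn triple on the left and double on the right, and O9-C7 drops to a single bond. A propyl chain sits on C8. C7 carries one hydrogen and an oxazole ring. That leaves me with plain questions. How long are the new bonds at the saddle point? How far has each come? Which partner hands over electrons? What does it cost to bend each partner into shape?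

Take the lengths first. The optimised saddle point has C8-O9 at 1.93 Å and S5-C7 at 2.54 Å at the transition state. In the finished ring the same two bonds stand at C8-O9 at 1.38 Å at the product end of the path and S5-C7 at 1.89 Å.

For progress I need a yardstick: the charges are IAO charges and the bond orders are of Wiberg's kind, in the IAO basis, at B3LYP-D3(BJ)/def2-SVP. The bond order of C8-O9 at the transition state, 0.33, and that of S5-C7, 0.36, are about the same. The two bonds already present stand at C8-N1 with a bond order of 2.23 at the transition state and O9-C7 with a bond order of 1.49. The two forming bonds have made 34% of their change in bond order on average, and the transition state is early. The structure carries a synchronicity of 0.91 at the transition state, and the path runs in one stage.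

Now the electrons, starting from the frontier orbitals. The gap from the HOMO of partner A to the LUMO of partner B at B3LYP-D3(BJ)/def2-SVP, 3.3 eV, is smaller than the gap from the HOMO of partner B to the LUMO of partner A at B3LYP-D3(BJ)/def2-SVP, 7.3 eV. Turning to the charge itself, partner A has given up 0.19 e of charge at the transition state. At the sulfur end, the charges are -0.14 e on S5 at the reactant end of the path and then 0.01 e on S5 at the transition state.

Next comes the energy bill. The setting, unless another is named: electronic energy, ωB97M-V/def2-TZVP//B3LYP-D3(BJ)/def2-SVP, the gas phase, with a barrier measured from the complex of the two partners. The cost of bending comes first, on its own terms: the electronic distortion energy of partner A at B3LYP-D3(BJ)/def2-SVP in the gas phase, 19.5 kcal/mol, is larger than that of partner B, 7.1 kcal/mol. Against that bill stands an electronic interaction energy of -30.1 kcal/mol between the two distorted partners at the transition state at B3LYP-D3(BJ)/def2-SVP in the gas phase.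

Back to the opening question. The calculation gives a barrier that comes to 9.7 kcal/mol above the complex of the two partners, in electronic energy at ωB97M-V/def2-TZVP//B3LYP-D3(BJ)/def2-SVP in the gas phase.

And where does the step end? The computed path closes with a reaction energy that comes to -30.2 kcal/mol between the minima at the two ends of the path, in electronic energy at ωB97M-V/def2-TZVP//B3LYP-D3(BJ)/def2-SVP in the gas phase.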